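`CC(C)O[C:9]1=[CH:2][C@H:8](C)[S:6](=O)(=O)[CH2:5]1>>CC(C)O[C:9](/[CH:2]=[CH:8]/C)=[CH2:5].O=[S:6]=O`

`CC(=O)OC[C:9]1=[CH:2][C@H:8](C)[S:6](=O)(=O)[CH2:5]1>>CC(=O)OC[C:9](/[CH:2]=[CH:8]/C)=[CH2:5].O=[S:6]=O`

The pair shown is made of two reactions of a single class: from left to right as drawn, a cheletropic loss of sulfur dioxide from a 3-sulfolene to a diene each time.

Both members share one ring and one change of that ring. On the left-hand side of each stands a single molecule, a five-membered ring of four carbons and one sulfur, with two oxygens on the sulfur and a methyl group on a ring carbon. By the labels, S6 is bonded to C5 and C8, C9 to C5, and C2 to C8, while a double bond joins C2 and C9; the methyl group sits on C8. On the right-hand side of each stand two molecules: an open-chain diene and sulfur dioxide, which holds S6. Two bonds break, C8-S6 and C5-S6, and no new bond joins atoms that were unconnected. C8-C2 rises to a double bond, C9-C5 rises to a double bond, and C2-C9 drops to a single bond. The one changed group stands on C9, an atom whose bonds change, and it stays there on both sides. In the isopropoxy member, the group's oxygen is bonded to C9; in the acetoxymethyl member, the group's methylene carbon is. On the left-hand side, C9 is next to C5, which carries S6; on the right-hand side, C9 is the inner diene carbon, joined to C2 and to the terminal methylene C5.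

Reaction energies are ranked with their signs, the more negative being the lower, and not ranked at 1.0 kcal/mol or less apart; the structures of reactants and products were optimised once, in the gas phase, and both media use them; the four reaction energies are electronic energies, computed at B3LYP-D3(BJ)/def2-SVP; one definition serves both members: right-hand side less left-hand side, taken between the separate, relaxed molecules of the two sides.

For the reaction energy in the gas phase the calculation returns 7.7 kcal/mol for the isopropoxy member and 8.8 kcal/mol for the acetoxymethyl member; the difference comes to 1.1 kcal/mol, and the lower value belongs to the isopropoxy member.

In a conductor-like polarizable continuum model of acetonitrile, 10.7 kcal/mol is computed as the reaction energy of the isopropoxy member, 12.1 kcal/mol as that of the acetoxymethyl member; the isopropoxy member's reaction energy is the lower of the two, by 1.4 kcal/mol.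

The difference, the acetoxymethyl member's reaction energy less the isopropoxy member's, is what a formal exchange would cost or give: the acetoxymethyl member's reaction forwards together with the isopropoxy member's backwards.

Between the gas phase and the conductor-like model of acetonitrile the shifts in reaction energy are +3.0 kcal/mol for the isopropoxy member, +3.3 kcal/mol for the acetoxymethyl member; the difference reads +1.1 kcal/mol in the gas phase and +1.4 kcal/mol in the conductor-like model of acetonitrile and so changes by 0.3 kcal/mol.

In this class, where 365 pairs of 285 reactions are counted, signs aside, the median is 3.2 kcal/mol for a reaction energy's shift and 0.5 kcal/mol for a difference's change, and 0.9 kcal/mol bounds the change in eight pairs out of ten; of 269 pairs with a lower member in the gas phase, that member is still the lower in the conductor-like model of acetonitrile in 258, the other one in none, and the call is too close in 11; this pair was itself counted.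

In the case of one more pair from this class, the difference in the gas phase serves as the estimate in the conductor-like model of acetonitrile, to within 0.9 kcal/mol eight times out of ten; of the 269 ranked pairs the ranking survives in 258; one reaction energy alone shifts by 3.2 kcal/mol in the median, at least double the 0.5 kcal/mol of a difference; whether the continuum model is right in itself, these counts do not say.

In this pair the difference changes by 0.3 kcal/mol, within the rule's 0.9 kcal/mol; and the isopropoxy member keeps the lower reaction energy from the gas phase to the conductor-like model of acetonitrile.

How often such an estimate holds was counted on some computed cases of the class; for further cases it may hold less often.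

With the geometries unchanged, a better level, ωB97M-V/def2-TZVP, gives gas-phase reaction energies of +17.0 kcal/mol for the isopropoxy member and +17.7 kcal/mol for the acetoxymethyl member.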